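The groups around the reacting atoms can be read straight off the drawing of this step: `CC/[C:9](=[N:8]\C)[C:5](C)=[N+:2]=[N-:6]>>CC[c:9]1[n:8](C)[n:6][n:2][c:5]1C`. As drawn, from left to right, this step is a ring closure of an alpha-diazoimine to a 1,2,3-triazole. At one end of the reacting chain stands N8, an imine nitrogen with a methyl group on it. N8 is double-bonded to C9, and C9 carries an ethyl group. C9 is joined by a single bond to C5, which carries a methyl group of its own. C5 is also the carbon of the diazo group: it is double-bonded to N2, and N2 is double-bonded to the end nitrogen N6. N2 bears the formal positive charge and N6 the formal negative charge. Those three alkyl groups are the only substituents, and none of the five chain atoms carries a hydrogen. The reactant has no ring, and N8 and N6, the two ends of the chain, share no bond. One bond forms in this step: N8-N6, which joins those two ends. No bond breaks as drawn. N8-C9 and C5-N2 drop to single bonds, and C9-C5 rises to a double bond. The product is a five-membered ring of two carbons and three nitrogens in an unbroken row, with no formal charges. N8 now bears its methyl group and ring bonds to C9 and N6; C9 bears the ethyl group and C5 the methyl group, on either end of the new double bond. N6 and N2 carry no substituent.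

Barriers from the reactant at its lowest located minimum, in electronic energy, in the gas phase, on geometries optimised at B3LYP-D3(BJ)/def2-SVP. 7.7 kcal/mol at B3LYP-D3(BJ)/def2-SVP, 8.4 kcal/mol at B3LYP-D3(BJ)/def2-TZVP: this step's barrier moves by +0.7 kcal/mol between the two. For that change the class's median is +1.0 kcal/mol over 64 steps computed alike; eight of ten lie between +0.4 kcal/mol and +1.3 kcal/mol; this step lies inside that span. In eight of ten or more of these steps the class's median, added to the barrier at B3LYP-D3(BJ)/def2-SVP, gave the barrier at B3LYP-D3(BJ)/def2-TZVP to within 0.6 kcal/mol: on a next step of the class computed alike allow for that much. Held against this step: the sum, 8.7 kcal/mol, lies 0.3 kcal/mol from the barrier at B3LYP-D3(BJ)/def2-TZVP, 8.4 kcal/mol: inside the allowance.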